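The cyclopentyl member: `C[C:7]#[CH:1].C1CCC([S:4][OH:3])C1>>C/[CH:7]=[CH:1]/[S@:4](C1CCCC1)=[O:3]`. The 1,3-dioxolan-2-yl member: `C[C:7]#[CH:1].C1COC([S:4][OH:3])O1>>C/[CH:7]=[CH:1]/[S@:4](C1OCCO1)=[O:3]`. Read from left to right, both reactions drawn here are of one class: each is a syn addition of a sulfenic acid to an alkyne over five centres, giving the vinyl sulfoxide.

One thing separates the two drawings: the group on sulfur S4. In the cyclopentyl member, S4 carries a saturated five-membered ring of carbon atoms, bonded through one ring carbon. In the 1,3-dioxolan-2-yl member, S4 carries a five-membered ring of three carbons and two oxygens, bonded through the ring carbon that stands between the two oxygens. Everything else is common ground. The alkyne partner is propyne in both: C1 is its terminal carbon with one hydrogen, and C7 is the inner carbon with the methyl group. The other partner is a sulfenic acid, with S4 bonded to the hydroxyl oxygen O3, which holds H3. In each reaction C1-S4 forms, C7-H3 forms and O3-H3 breaks, and the triple bond C7-C1 becomes a double bond. The changed group is attached directly to S4, an atom that gains a bond, and it stays on sulfur. The products are sulfoxides: S4 bears O3 as a double-bonded oxygen, the ring group and the propenyl chain through C1, with the methyl group on C7 and the sulfur on C1 on opposite sides of the double bond.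

No structure is optimised anew for either level: the geometries are those of B3LYP-D3(BJ)/def2-SVP; two barriers that lie 1.0 kcal/mol or less apart count as too close to call; the barriers are told in electronic energy, in the gas phase; a barrier means, for both members, the height above the separated molecules. At B3LYP/def2-SVP, the cyclopentyl member has a barrier of 16.4 kcal/mol and the 1,3-dioxolan-2-yl member one of 17.7 kcal/mol: the two lie 1.3 kcal/mol apart, and the cyclopentyl member has the lower barrier. For the cyclopentyl member the barrier at B3LYP-D3(BJ)/def2-SVP is 11.1 kcal/mol, for the 1,3-dioxolan-2-yl member it is 12.8 kcal/mol; the cyclopentyl member's is the lower by 1.7 kcal/mol. Between B3LYP/def2-SVP and B3LYP-D3(BJ)/def2-SVP the two barriers move by -5.3 kcal/mol (the cyclopentyl member) and -4.9 kcal/mol (the 1,3-dioxolan-2-yl member): the gap (the 1,3-dioxolan-2-yl member's barrier less the cyclopentyl member's) goes from +1.3 kcal/mol to +1.7 kcal/mol and so moves by 0.4 kcal/mol. Over 212 counted pairs, made of 169 reactions of this class, the sizes of the moves have these medians: 6.9 kcal/mol for a barrier, 0.5 kcal/mol for a gap; for eight of ten gaps the move is 1.2 kcal/mol or less; the order that is called at B3LYP/def2-SVP, in 98 pairs, stands at B3LYP-D3(BJ)/def2-SVP in 79, is turned round in none and is too close to call in 19; this pair is among those counted. As for a further pair of this class, carry the gap over from B3LYP/def2-SVP to B3LYP-D3(BJ)/def2-SVP unchanged and allow 1.2 kcal/mol, which covers eight cases of ten; a single barrier is another matter: its median move, 6.9 kcal/mol, is at least twice the gap's, 0.5 kcal/mol; these numbers leave aside how near either level comes to the truth. Worked on this pair: a move of 0.4 kcal/mol, within the 1.2 kcal/mol that eight of ten keep; the order of the two holds, with the cyclopentyl member the lower at B3LYP/def2-SVP as at B3LYP-D3(BJ)/def2-SVP.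

How often such an estimate holds was counted on some computed cases of the class; for further cases it may hold less often.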